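Question: how high is the barrier of this step at each level of theory, and by how much does each value differ from the one at the level of the geometry?

The step as drawn is `CC[C:2]#[N+:1][CH2-:7].COc1ccc([C:5]#[CH:9])cc1>>CC[C:2]1=[N:1][CH2:7][CH:9]=[C:5]1c1ccc(OC)cc1`. In the first reactant, C2 carries an ethyl group and a triple bond to N1, which bears a positive formal charge. N1 is joined to C7, a methylene end with a negative formal charge. In the second reactant, C5 carries the methoxy-substituted phenyl ring and a triple bond to C9, which carries one hydrogen. Two bonds form: C2-C5 joins the ethyl-bearing carbon to the aryl-bearing carbon, and C7-C9 joins the methylene end to the carbon with the hydrogen. N1-C2 and C5-C9 are each drawn triple on the left and double on the right. The product holds a five-membered ring.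

The step drawn here, read from left to right, is a 1,3-dipolar cycloaddition of a nitrile ylide to an alkyne.

The saddle point and the minima on both sides were optimised at B3LYP-D3(BJ)/def2-SVP, and every other level here is a single point on those structures. How high does the barrier stand at each of them? For the energies, unless something else is named, barriers are counted from the separated molecules and given in electronic energy, in the gas phase, at B3LYP-D3(BJ)/def2-SVP. On the optimised structures themselves, the calculation gives a 5.2 kcal/mol barrier at B3LYP-D3(BJ)/def2-SVP in the gas phase, in electronic energy, above the separated molecules. A first single point yields a 10.9 kcal/mol barrier at B3LYP/6-31G(d)//B3LYP-D3(BJ)/def2-SVP in the gas phase, in electronic energy, above the separated molecules. A second comes to a 6.8 kcal/mol barrier at B3LYP-D3(BJ)/def2-TZVP//B3LYP-D3(BJ)/def2-SVP in the gas phase, in electronic energy, above the separated molecules. A third brings a 7.9 kcal/mol barrier at ωB97M-V/def2-TZVP//B3LYP-D3(BJ)/def2-SVP in the gas phase, in electronic energy, above the separated molecules.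

What separates the two ends of the step? The optimised minima have a -91.7 kcal/mol reaction energy at B3LYP-D3(BJ)/def2-SVP in the gas phase, in electronic energy, between the separate, relaxed molecules of the two sides. The first single point has a -87.9 kcal/mol reaction energy at B3LYP/6-31G(d)//B3LYP-D3(BJ)/def2-SVP in the gas phase, in electronic energy, between the separate, relaxed molecules of the two sides. The second has a -86.0 kcal/mol reaction energy at B3LYP-D3(BJ)/def2-TZVP//B3LYP-D3(BJ)/def2-SVP in the gas phase, in electronic energy, between the separate, relaxed molecules of the two sides. The third has a -95.5 kcal/mol reaction energy at ωB97M-V/def2-TZVP//B3LYP-D3(BJ)/def2-SVP in the gas phase, in electronic energy, between the separate, relaxed molecules of the two sides.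

What remains is the size of each difference in the barrier, taken in the same order. For the first single point, set against B3LYP-D3(BJ)/def2-SVP, B3LYP/6-31G(d)//B3LYP-D3(BJ)/def2-SVP raises the barrier, counted from the separated molecules, by 5.7 kcal/mol; both barriers are in electronic energy in the gas phase. For the second, set against B3LYP-D3(BJ)/def2-SVP, B3LYP-D3(BJ)/def2-TZVP//B3LYP-D3(BJ)/def2-SVP raises the barrier, counted from the separated molecules, by 1.6 kcal/mol; both barriers are in electronic energy in the gas phase. For the third, set against B3LYP-D3(BJ)/def2-SVP, ωB97M-V/def2-TZVP//B3LYP-D3(BJ)/def2-SVP raises the barrier, counted from the separated molecules, by 2.7 kcal/mol; both barriers are in electronic energy in the gas phase.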